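Start with the groups you can read off the drawing: `C[S@:1](=[O:2])[C@:6]1(c2cccnc2)CCC[CH2:5]1>>C[S:1][OH:2].c1cncc([C:6]2=[CH:5]CCC2)c1`. The step drawn here, read from left to right, is a sulfoxide syn elimination. What sits at the reacting atoms of `C[S@](=O)C1(c2cccnc2)CCCC1`, the one molecule on the left? S1 is the sulfur of a sulfoxide: it carries a methyl group and the oxygen O2, and it is bonded to C6. C6 is a carbon of a cyclopentane ring, and it also bears a pyridine ring, with no hydrogen of its own. Its ring neighbour C5 is a methylene carbon, and H5 is one of the two hydrogens there. S1 is drawn as a stereocentre; C6 is not one, and its stereo mark comes only from the labels. What do you find on the right? Two molecules. `C[S:1][OH:2]` is a short chain of the methyl group, S1, O2 and H5. `[CH:5]1=[C:6](c2cccnc2)CCC1` is a cyclopentene that carries the pyridine ring on C6. Which bonds are new, and which are gone? H5-O2 forms, C5-H5 breaks, and C6-S1 breaks. C5-C6 rises to a double bond, the one double bond of the new five-membered ring. The sulfur-oxygen bond, drawn double on the left, is drawn single on the right. Neither product is drawn with a stereocentre. The class is one in which one molecule becomes two; the level is B3LYP-D3(BJ)/def2-SVP in the gas phase, for geometries and harmonic frequencies too; the two reaction energies told here are taken between the separate, relaxed molecules of the two sides, as the product side's energy less the reactant side's; each species counts as an ideal gas at 1 atm, 298.15 K. This step's reaction energy is 9.5 kcal/mol in electronic energy and -5.8 kcal/mol in free energy: a correction of -15.3 kcal/mol. The entropy term alone comes to -13.2 kcal/mol: two molecules move and turn freely where one did, and what was vibration is now free motion; beside the entropy term stands -2.1 kcal/mol of zero-point energy and thermal enthalpy. Over all 8,144 computed steps in which one molecule becomes two, whatever their class, none larger than 24 non-hydrogen atoms, -15.1 kcal/mol is the median correction, and from -17.1 kcal/mol to -13.3 kcal/mol lie four in five; so a step of no known class is estimated by its electronic reaction energy less 15.1 kcal/mol, with 2.0 kcal/mol as the margin. That margin comes from the steps counted, most of which lose a small molecule, and does not hold for every class: many steps that split a molecule take off about 18 kcal/mol. For the 93 steps counted in this class alone the correction has a median of -15.5 kcal/mol and spans -17.1 kcal/mol to -14.4 kcal/mol in four cases of five; this step's own correction lies inside that range. The finer rule puts the reaction energy in free energy of a further step of the class at its electronic reaction energy less 15.5 kcal/mol, margin 1.6 kcal/mol (how far that range reaches from its median); both margins are on the correction between the two kinds of energy, neither on the level's own error. For this step the count of molecules alone leads to -5.6 kcal/mol, the calculation to -5.8 kcal/mol: a gap of 0.2 kcal/mol, inside the count's margin of 2.0 kcal/mol. Worked with the class's median, 9.5 kcal/mol less 15.5 kcal/mol comes to -6.0 kcal/mol, 0.2 kcal/mol from the computed -5.8 kcal/mol, inside the class's margin of 1.6 kcal/mol; the two estimates are equally close.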